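Before any number, what do the drawings alone say? In `C=CC[N+:9](=[CH2:4])[O-:8]` the nitrogen N9 carries a formal positive charge, an allyl group, the terminal methylene C4 and the negatively charged oxygen O8. In `CC[C:5]#[CH:3]` the triple bond joins C5, which bears an ethyl group, to C3, which bears only hydrogen. The product `C=CC[N:9]1[CH2:4][C:5](CC)=[CH:3][O:8]1` holds a ring of five atoms in which N9 still carries its allyl group and C5 its ethyl group. Two new bonds are needed for that: C4-C5 forms and O8-C3 forms. The bond C4-N9 drops to a single bond, and the former triple bond between C5 and C3 is drawn double in the product. At the saddle point the reacting atoms form a ring of five atoms. The allyl double bond takes no part in the step.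

How high is the climb to that saddle point, and how does the answer depend on the level that is asked? A convention has to be fixed before that can be answered: what follows is electronic energy at B3LYP-D3(BJ)/def2-SVP in the gas phase wherever nothing else is named, with each barrier counted from the separated molecules. The saddle point and the minima on both sides were optimised at that level, and every other level is a single point on those geometries. The geometry's own level yields a 9.4 kcal/mol barrier in electronic energy above the separated molecules at B3LYP-D3(BJ)/def2-SVP in the gas phase.

What do the other levels say of the same climb? One answer is a 15.3 kcal/mol barrier in electronic energy above the separated molecules at M06-2X/def2-TZVP//B3LYP-D3(BJ)/def2-SVP in the gas phase. Another is an 11.5 kcal/mol barrier in electronic energy above the separated molecules at PBE0-D3(BJ)/def2-TZVP//B3LYP-D3(BJ)/def2-SVP in the gas phase. Then comes a 14.2 kcal/mol barrier in electronic energy above the separated molecules at ωB97M-V/def2-TZVP//B3LYP-D3(BJ)/def2-SVP in the gas phase. The remaining level returns a 14.6 kcal/mol barrier in electronic energy above the separated molecules at ωB97X-D/6-311+G(d,p)//B3LYP-D3(BJ)/def2-SVP in the gas phase.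

How does each of these stand against the geometry's own level? Taken in the same order, going from B3LYP-D3(BJ)/def2-SVP to M06-2X/def2-TZVP//B3LYP-D3(BJ)/def2-SVP, in electronic energy in the gas phase, raises the barrier, counted from the separated molecules, by 5.9 kcal/mol. Next, going from B3LYP-D3(BJ)/def2-SVP to PBE0-D3(BJ)/def2-TZVP//B3LYP-D3(BJ)/def2-SVP, in electronic energy in the gas phase, raises the barrier, counted from the separated molecules, by 2.2 kcal/mol. Likewise, going from B3LYP-D3(BJ)/def2-SVP to ωB97M-V/def2-TZVP//B3LYP-D3(BJ)/def2-SVP, in electronic energy in the gas phase, raises the barrier, counted from the separated molecules, by 4.9 kcal/mol. Finally, going from B3LYP-D3(BJ)/def2-SVP to ωB97X-D/6-311+G(d,p)//B3LYP-D3(BJ)/def2-SVP, in electronic energy in the gas phase, raises the barrier, counted from the separated molecules, by 5.3 kcal/mol.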